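The bonds to be made and broken stand in the labels of `C[C:6](=[O:2])[N-:7][N+:5]#[C:8]c1cc(F)cc(F)c1>>C[c:6]1[o:2][c:8](-c2cc(F)cc(F)c2)[n:5][n:7]1`: C8-O2 is the one bond that has to be made, no bond has to be broken, and C6-O2, C8-N5 and N7-C6 change in order only. As drawn, from left to right, this step is a ring closure of an N-acyl nitrile imine to a 1,3,4-oxadiazole. The reactant is a neutral molecule with two opposite formal charges on neighbouring atoms: N7 carries the negative charge and N5 the positive one. The two nitrogen atoms are joined by a single bond as drawn, and they remain joined by one in the product. N7 bears an acetyl group, so C6 holds a methyl group, a double bond to O2 and a single bond to N7. O2 has C6 as its only neighbour. N5 is joined by a triple bond to C8, and C8 carries a difluorophenyl group whose two fluorine atoms stand meta to the point of attachment. The atoms O2, C6, N7, N5 and C8 thus form an open chain, with O2 and C8 at its ends. Joining those ends closes a five-membered ring that holds one oxygen atom, two nitrogen atoms and two carbon atoms. C6-O2 drops to a single bond and N7-C6 rises to a double bond, while C8-N5, triple in the reactant, is a double bond in a Kekulé form of the ring. O2 now bears both C6 and C8, and the two formal charges are gone. The methyl group stays on C6 and the difluorophenyl group on C8, now as substituents of the ring. No atom leaves and none enters, so reactant and product are isomers. Both barriers are electronic energies in the gas phase, counted from the reactant at its lowest located minimum, on geometries from B3LYP-D3(BJ)/def2-SVP. This step's barrier reads 5.9 kcal/mol at B3LYP-D3(BJ)/def2-SVP and 4.3 kcal/mol at ωB97M-V/def2-TZVP, a move by -1.6 kcal/mol. Its class, 97 steps computed alike, has a median of -1.6 kcal/mol for that change, with eight of ten from -2.3 kcal/mol to -1.4 kcal/mol: this step lies inside that span. Add the class's median to a barrier at B3LYP-D3(BJ)/def2-SVP: in eight of ten or more of these steps the sum lay within 0.7 kcal/mol of the barrier at ωB97M-V/def2-TZVP; on a next step of the class allow for as much. On this step itself 5.9 kcal/mol with the median added gives 4.3 kcal/mol, 0.0 kcal/mol from the 4.3 kcal/mol at ωB97M-V/def2-TZVP: within that allowance; taken as it is, the barrier at B3LYP-D3(BJ)/def2-SVP misses that at ωB97M-V/def2-TZVP by 1.6 kcal/mol; this step is itself among the 97 steps counted.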